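`C[N:3]=[C:8]=O.C=[C:9](C)[C:6](=O)O`

Four atoms make up the ring in which the bonds change at the saddle point: N3 and C8 of the isocyanate, C6 and C9 of the acid. The two starting materials are `C[N:3]=[C:8]=O` and `C=[C:9](C)[C:6](=O)O`. In the isocyanate, N3 carries a methyl group and is doubly bonded to C8, which is also doubly bonded to oxygen. In the acid, C9 is the alkene carbon that bears a methyl group and the carboxyl carbon C6.

The product is `C=[C:9](C)[C:8](=O)[N:3](C)[C:6](=O)O`. Reading it against the starting materials tells which bonds have to change. C6-C9 breaks, and the carboxyl group leaves the alkene carbon. C8-C9 forms and turns the isocyanate carbon into the carbonyl of an amide. N3-C6 forms and places the carboxyl group on nitrogen. N3-C8 drops to a single bond. In plain terms, the isocyanate has slipped in between the alkene carbon and its carboxyl group, all in the same step.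

A carbon-carbon single bond has to be given up here, inside a ring of four reacting atoms at the saddle point. How high is the barrier for such a step? And how far does the number depend on the level that is asked? One convention comes before any figure: energies are given in electronic energy at B3LYP-D3(BJ)/def2-SVP in the gas phase, unless something else is named, and a barrier is counted from the separated molecules.

For the climb itself the calculation finds a barrier of 58.0 kcal/mol in electronic energy above the separated molecules at B3LYP-D3(BJ)/def2-SVP in the gas phase. The other levels are single points on the same set of optimised structures.

Next comes the level with the same name but for the added term, which yields a barrier of 64.3 kcal/mol in electronic energy above the separated molecules at B3LYP/def2-SVP//B3LYP-D3(BJ)/def2-SVP in the gas phase. Against the geometry's own level, going from B3LYP-D3(BJ)/def2-SVP to B3LYP/def2-SVP//B3LYP-D3(BJ)/def2-SVP, in electronic energy in the gas phase, raises the barrier, counted from the separated molecules, by 6.4 kcal/mol.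

The next name on the list gives a barrier of 62.5 kcal/mol in electronic energy above the separated molecules at M06-2X/def2-TZVP//B3LYP-D3(BJ)/def2-SVP in the gas phase. Here going from B3LYP-D3(BJ)/def2-SVP to M06-2X/def2-TZVP//B3LYP-D3(BJ)/def2-SVP, in electronic energy in the gas phase, raises the barrier, counted from the separated molecules, by 4.6 kcal/mol.

The remaining level returns a barrier of 60.7 kcal/mol in electronic energy above the separated molecules at ωB97M-V/def2-TZVP//B3LYP-D3(BJ)/def2-SVP in the gas phase. For this one, going from B3LYP-D3(BJ)/def2-SVP to ωB97M-V/def2-TZVP//B3LYP-D3(BJ)/def2-SVP, in electronic energy in the gas phase, raises the barrier, counted from the separated molecules, by 2.8 kcal/mol.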